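Look at the two molecules side by side and start with the groups. In `CN[CH:5]=[O:2]` the carbonyl carbon C5 carries one hydrogen and a methylamino group, and O2 is its carbonyl oxygen. In `C[C:6](=O)[CH:3](C)[CH3:9]` the carbonyl carbon C6 carries a methyl group and is bonded to C3. That carbon, C3, carries two methyl groups, and one of them is C9, with H9 as one of its hydrogens.

The reaction as drawn is `CN[CH:5]=[O:2].C[C:6](=O)[CH:3](C)[CH3:9]>>C[CH:3]=[CH2:9].CN[CH:5]([OH:2])[C:6](C)=O`. Which bonds must change? Two bonds form, C6-C5 and H9-O2, and two bonds break, C3-C6 and C9-H9. Meanwhile C3-C9 rises to a double bond and C5-O2 drops to a single bond. So you can read the step as two transfers: the carbonyl unit around C6 passes from C3 to C5, and H9 passes from C9 to O2. At the saddle point the reacting atoms form a ring of six atoms: C5, O2, H9, C9, C3 and C6.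

The saddle point and the minima on both sides were optimised at B3LYP-D3(BJ)/def2-SVP, and every other level is a single point on those geometries. This leaves you with three questions. How high is the barrier at the level of the geometry? What does each of the other levels give for this saddle point? And how far does each of those numbers stand from the first one?

Take the first question. The level is B3LYP-D3(BJ)/def2-SVP in the gas phase and the energies are given in electronic energy, unless something else is named; a barrier is counted from the separated molecules. For this step, the calculation arrives at a barrier of 79.9 kcal/mol in electronic energy above the separated molecules at B3LYP-D3(BJ)/def2-SVP in the gas phase.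

Now the other levels, one at a time. The calculation then gives a barrier of 87.8 kcal/mol in electronic energy above the separated molecules at B3LYP/def2-SVP//B3LYP-D3(BJ)/def2-SVP in the gas phase. The next single point yields a barrier of 87.6 kcal/mol in electronic energy above the separated molecules at M06-2X/def2-TZVP//B3LYP-D3(BJ)/def2-SVP in the gas phase. The remaining one comes to a barrier of 89.6 kcal/mol in electronic energy above the separated molecules at ωB97M-V/def2-TZVP//B3LYP-D3(BJ)/def2-SVP in the gas phase.

What about the two sides of the reaction? Start again from the level of the geometry, with a reaction energy of 28.9 kcal/mol in electronic energy between the separate, relaxed molecules of the two sides at B3LYP-D3(BJ)/def2-SVP in the gas phase. Next stands a reaction energy of 28.8 kcal/mol in electronic energy between the separate, relaxed molecules of the two sides at B3LYP/def2-SVP//B3LYP-D3(BJ)/def2-SVP in the gas phase. The calculation then has a reaction energy of 25.3 kcal/mol in electronic energy between the separate, relaxed molecules of the two sides at M06-2X/def2-TZVP//B3LYP-D3(BJ)/def2-SVP in the gas phase. The list closes with a reaction energy of 26.3 kcal/mol in electronic energy between the separate, relaxed molecules of the two sides at ωB97M-V/def2-TZVP//B3LYP-D3(BJ)/def2-SVP in the gas phase.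

That brings you to the third question, and you take the levels in the same order. What does the dispersion term do to the barrier? Here is its share: at B3LYP-D3(BJ)/def2-SVP, in electronic energy, the D3(BJ) dispersion term lowers the barrier, counted from the separated molecules, by 7.9 kcal/mol. Turn to the next level, and in electronic energy in the gas phase, the change from B3LYP-D3(BJ)/def2-SVP to M06-2X/def2-TZVP//B3LYP-D3(BJ)/def2-SVP raises the barrier, counted from the separated molecules, by 7.7 kcal/mol. For the remaining level, in electronic energy in the gas phase, the change from B3LYP-D3(BJ)/def2-SVP to ωB97M-V/def2-TZVP//B3LYP-D3(BJ)/def2-SVP raises the barrier, counted from the separated molecules, by 9.7 kcal/mol.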